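Both paths start from the same two molecules, the azide `C=C[N:3]=[N+:6]=[N-:5]` and the alkene `C[C:7](C1CCCC1)=[CH2:1]`. In the azide, N3 carries the vinyl group, N6 stands in the middle of the nitrogen chain and N5 is the terminal nitrogen, with no substituent. In the alkene, C1 is the methylene end, and C7 carries the methyl group and the cyclopentyl ring and has no hydrogen. Each path joins the two ends of the nitrogen chain to the two alkene carbons in the same step. Two new bonds form on either path, and the product contains a ring of five atoms: N3, N6, N5, C1 and C7. On either path C7-C1 drops to a single bond, and N3-N6 drops to a single bond as well.

The fork lies in which carbon meets which nitrogen. The substituted carbon at substituted nitrogen path, `C=C[N:3]=[N+:6]=[N-:5].C[C:7](C1CCCC1)=[CH2:1]>>C=C[N:3]1[N:6]=[N:5][CH2:1][C@:7]1(C)C1CCCC1`, forms N3-C7 and N5-C1 and leads to `C=CN1N=NC[C@]1(C)C1CCCC1`. In this ring, the carbon with the methyl group and the cyclopentyl ring is bonded directly to the nitrogen with the vinyl group. The substituted carbon at terminal nitrogen path, `C=C[N:3]=[N+:6]=[N-:5].C[C:7](C1CCCC1)=[CH2:1]>>C=C[N:3]1[N:6]=[N:5][C@@:7](C)(C2CCCC2)[CH2:1]1`, forms N3-C1 and N5-C7 and leads to `C=C[N:3]1[CH2:1][C@:7](C)(C2CCCC2)[N:5]=[N:6]1`. In this second ring, the methylene carbon is bonded to the nitrogen with the vinyl group, and C7 is bonded to N5.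

In the account below, the bond orders are of Wiberg's kind, in the IAO basis, at B3LYP-D3(BJ)/def2-SVP. Two matters are open. How high is the barrier on each path? And in what respects do the two transition states differ?

At each transition state the reacting atoms form a ring of five atoms. Take N3-C7 and N5-C1 in the one orientation: the optimised structure has lengths of 2.24 Å for N3-C7 and 2.12 Å for N5-C1 at the transition state of the substituted carbon at substituted nitrogen path. How far have these two bonds come? On average the two forming bonds stand at 33% of their change in bond order. In the other orientation the bonds in play are N3-C1 and N5-C7, and the saddle point shows lengths of 2.18 Å for N3-C1 and 2.15 Å for N5-C7 at the transition state of the substituted carbon at terminal nitrogen path. The same question applies to this pair. On average the two forming bonds stand at 33% of their change in bond order.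

Energies enter at this point, and here the level is ωB97M-V/def2-TZVP//B3LYP-D3(BJ)/def2-SVP in the gas phase, energies are told in electronic energy and a barrier is measured from the separated molecules, save where something else is named. Setting the two saddle points against the common start, from the substituted carbon at substituted nitrogen path to the substituted carbon at terminal nitrogen path the barrier in electronic energy above the separated molecules at ωB97M-V/def2-TZVP//B3LYP-D3(BJ)/def2-SVP in the gas phase goes up by 1.9 kcal/mol, from 19.1 kcal/mol to 21.0 kcal/mol. On these barriers, the substituted carbon at substituted nitrogen path is favoured over the substituted carbon at terminal nitrogen path, of the paths computed.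

Where do the two transition states differ? Begin with the progress of the forming bonds: the mean share of their change in bond order that the two forming bonds have made at the transition state of the substituted carbon at substituted nitrogen path, 33%, and that at the transition state of the substituted carbon at terminal nitrogen path, 33%, are about the same. As for the place of each saddle point along its path, the transition state is early in both paths. The balance between the two forming bonds is a separate question, and here the calculation separates the paths: the synchronicity at the transition state of the substituted carbon at substituted nitrogen path, 0.85, is smaller than that at the transition state of the substituted carbon at terminal nitrogen path, 0.95.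

What of the two products, the ring isomers drawn above? In the calculation, the reaction energy in electronic energy between the separate, relaxed molecules of the two sides at ωB97M-V/def2-TZVP//B3LYP-D3(BJ)/def2-SVP in the gas phase on the substituted carbon at terminal nitrogen path, -35.5 kcal/mol, is lower than that on the substituted carbon at substituted nitrogen path, -32.1 kcal/mol. The barriers can also be read from the geometry calculations themselves: the barrier in electronic energy above the separated molecules at B3LYP-D3(BJ)/def2-SVP in the gas phase on the substituted carbon at substituted nitrogen path, 12.1 kcal/mol, is lower than that on the substituted carbon at terminal nitrogen path, 14.2 kcal/mol.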